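`C[C:1](=[O:7])[C@H:8](c1ccccn1)[SiH:3](C)C`

Let us start with what sits on the board. C8 carries one hydrogen, a pyridine ring joined through the ring carbon beside the nitrogen, and Si3. Si3 in turn bears two methyl groups and one hydrogen. C1 carries a methyl group and the double bond to O7. O7 and Si3 therefore stand on neighbouring atoms, C1 and C8.

We write the whole step down: `C[C:1](=[O:7])[C@H:8](c1ccccn1)[SiH:3](C)C>>C/[C:1]([O:7][SiH:3](C)C)=[CH:8]\c1ccccn1`.

The step drawn here, read from left to right, is a 1,3-shift of a silyl group from carbon to oxygen.

Reading both sides of the drawing, we see that Si3-O7 forms and Si3-C8 breaks. C1-O7 drops to a single bond and C8-C1 rises to a double bond.

Now we ask what someone would expect from these structures alone. The forecaster reasoned that the short tether through C1 and C8 would hold O7 close to Si3. It pictured O7 attacking Si3 as Si3-C8 loosened and the carbon-oxygen double bond shifted toward C8-C1. The forecaster assumed that silicon would tolerate a fifth ligand readily. On that reasoning the change in Si3-O7 should come before the change in Si3-C8. The forecaster expected negative character at C8 to spread into the pyridine ring and ease the cleavage. It reasoned that a strong silicon-oxygen bond in place of a silicon-carbon bond would drive the step. A single transition state should then lie roughly midway between the two ends, with both bond changes in one continuous stage. The forecaster judged the height of the barrier from these same considerations.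

Now we follow the path from the reactant end. What follows is electronic energy at B3LYP-D3(BJ)/def2-SVP in the gas phase wherever nothing else is named, with each barrier counted from the minimum at the reactant end of the path. The charges are IAO charges and the bond orders are of Wiberg's kind, in the IAO basis.

Let us keep our eyes on Si3 and its two partners, O7 and C8. 2% into the stretch of the path in which the bonds change, the electronic energy at B3LYP-D3(BJ)/def2-SVP in the gas phase stands at 9.5 kcal/mol above the minimum at the reactant end of the path; Si3-O7 is 2.50 Å long (bond order 0.08), Si3-C8 is 1.98 Å long (0.75).

Where does the transition state lie? The transition state lies at 53% of the stretch of the path in which the bonds change. The blind forecast that the transition state would be central holds: judged by how far the bond changes have come at the transition state, 54% on average (under 40% early, over 60% late), the transition state is central; the per cent of the stretch says where it lies on the way, which is another measure.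

How high is that saddle point? The calculation gives a barrier of 24.8 kcal/mol in electronic energy above the minimum at the reactant end of the path at ωB97M-V/def2-TZVP//B3LYP-D3(BJ)/def2-SVP in the gas phase. Beside it stands a barrier of 26.4 kcal/mol in electronic energy above the minimum at the reactant end of the path at B3LYP-D3(BJ)/def2-SVP in the gas phase. The blind forecast of 28.0 kcal/mol for the barrier in electronic energy above the minimum at the reactant end of the path at B3LYP-D3(BJ)/def2-SVP in the gas phase came out 1.6 kcal/mol too high, which counts as a hit.

Do Si3-O7 and Si3-C8 change together or one after the other? Si3-O7 reaches half of its change at 50% of the stretch of the path in which the bonds change, and Si3-C8 reaches half of its change at 51% of that stretch. Concerning the sequence, the blind forecast that Si3-O7 would change before Si3-C8 along the path stays open: the calculation does not settle it. The forecast that the path would run in one stage holds: along the path the bonds change in one stage.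

Now we return to Si3 and its two partners, O7 and C8. 74% into the stretch of the path in which the bonds change, the electronic energy at B3LYP-D3(BJ)/def2-SVP in the gas phase stands at 20.2 kcal/mol above the minimum at the reactant end of the path; Si3-O7 is 1.84 Å long (bond order 0.61), Si3-C8 is 2.50 Å long (0.12). At 74% of that stretch the path is not yet at its end: the energy there lies 30.5 kcal/mol above the minimum at the product end of the path. The step as drawn carries a -10.3 kcal/mol reaction energy in electronic energy between the minima at the two ends of the path at B3LYP-D3(BJ)/def2-SVP in the gas phase.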